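Let us begin with what the forecaster could see: two structures, the bonds that change, the level and the medium. It saw no number of the calculation. We put the same thing on the board: `CC[S:4][O:1][CH2:8][C:5]#[C:6]c1ccc(C#N)cc1>>CC[S@:4](=[O:1])[C:6](c1ccc(C#N)cc1)=[C:5]=[CH2:8]`.

As drawn, from left to right, this step is a [2,3]-sigmatropic rearrangement of a propargylic sulfenate to an allenyl sulfoxide.

Let us read the drawing slowly. On the left, S4 carries an ethyl group and is tied to O1. O1 is tied to the methylene carbon C8, C8 to the alkyne carbon C5, and C5 by the triple bond to C6, which bears the ring with the cyano group. On the right, C6-S4 is a new bond and C8-O1 is lost, while O1 stays on S4. O1-S4 and C5-C8 each rise to a double bond and C6-C5 drops to a double bond, which leaves an allene running from C6 through C5 to C8. At the transition state the reacting atoms S4, O1, C8, C5 and C6 form a ring of five atoms.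

Now the forecaster's reasoning, as it went from these structures alone. To the forecaster the sulfur-oxygen bond was weak and polarisable. The forecaster reasoned that the sulfur lone pair would be a good nucleophile toward the alkyne. The forecaster argued that the cyano group should pull density from C6 and lower the barrier somewhat. The forecaster reasoned that the step should have a modest barrier. It expected the sulfoxide to be far more stable than the sulfenate, and it reasoned that the step would be strongly downhill. The forecaster judged that such a step should have a transition state resembling the reactant. The forecaster expected the breaking carbon-oxygen bond to be only moderately stretched, and it expected the new carbon-sulfur bond to be still long. The forecaster concluded that the transition state would be early.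

We turn to the calculation, and to the height of the climb. One convention for all that comes: unless something else is named, barriers are counted from the minimum at the reactant end of the path and given in electronic energy, in the gas phase, at ωB97M-V/def2-TZVP//B3LYP-D3(BJ)/def2-SVP. For this step the calculation gives a 19.1 kcal/mol barrier in electronic energy above the minimum at the reactant end of the path at ωB97M-V/def2-TZVP//B3LYP-D3(BJ)/def2-SVP in the gas phase. The blind forecast of 18.0 kcal/mol for the barrier in electronic energy above the minimum at the reactant end of the path at ωB97M-V/def2-TZVP//B3LYP-D3(BJ)/def2-SVP in the gas phase came out 1.1 kcal/mol too low, which counts as a hit. Across the whole step we have a -3.4 kcal/mol reaction energy in electronic energy between the minima at the two ends of the path at ωB97M-V/def2-TZVP//B3LYP-D3(BJ)/def2-SVP in the gas phase. At this level the step is less downhill than the forecaster expected.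

Next, the geometry of the saddle point, which has a single imaginary frequency of 363i cm-1. Now the new bond, C6-S4. Its yardstick is C6-S4 measuring 1.87 Å at the product end of the path. The optimised saddle point has C6-S4 measuring 2.15 Å at the transition state. The forecast of 2.35 Å for C6-S4 came out 0.20 Å too long.

The bond that breaks is C8-O1. Its starting value is C8-O1 measuring 1.42 Å at the reactant end of the path. At the saddle point we find C8-O1 measuring 1.78 Å at the transition state. The forecast of 1.95 Å for C8-O1 came out 0.17 Å too long. In the motion across the saddle, C8-O1 makes up 93% of the stretching of the two forming and breaking bonds in the imaginary mode, and C6-S4 makes up 7% of the stretching of the two forming and breaking bonds in the imaginary mode.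

What about the electrons? For this part of the board, the charges are IAO charges and the bond orders are of Wiberg's kind, in the IAO basis, at B3LYP-D3(BJ)/def2-SVP. The saddle point has C6-S4 with a bond order of 0.51 at the transition state and C8-O1 with a bond order of 0.55. Along the chain we see C5-C8 with a bond order of 1.38, C6-C5 with a bond order of 2.12 and O1-S4 with a bond order of 1.08. Sulfur starts with 0.31 e on S4 at the reactant end of the path, and the saddle point has 0.72 e on S4 at the transition state. Oxygen starts with -0.50 e on O1 at the reactant end of the path, and the saddle point has -0.63 e on O1 at the transition state.

Last comes the look of the transition state as a whole. Along the path the bonds change in one stage. C6-S4 is further along than C8-O1 at the transition state. C6-S4 stands at 66% of its change in bond order at the transition state, and C8-O1 stands at 43% of its change in bond order. On average the two forming and breaking bonds stand at 54% of their change in bond order. The blind forecast that the transition state would be early does not hold: the saddle point is central.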